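In `C/[N:8]=[N+:2](\C)[N-:6]C(=O)C(F)F.C[C:9]#[CH:4]>>C[N:8]1[N:2](C)[N:6](C(=O)C(F)F)[CH:4]=[C:9]1C`, N8-C9 and N6-C4 have to be made: what else has to change, and what barrier does the step have?

As drawn, from left to right, this step is a 1,3-dipolar cycloaddition of an azimine to an alkyne.

Let us take the two molecules in turn and keep the labels in view. The azimine `C/[N:8]=[N+:2](\C)[N-:6]C(=O)C(F)F` is an open chain of three nitrogen atoms. N8 carries a methyl group and is joined by a double bond to N2. N2, the middle atom of the chain, carries a second methyl group and the formal positive charge. N6 carries the formal negative charge and a difluoroacetyl group: the carbonyl carbon is bonded to N6, and the carbon beyond it bears two fluorine atoms and one hydrogen. The alkyne `[CH:4]#[C:9]C` is propyne. Its triple bond joins C9, which carries a methyl group, to C4, which carries one hydrogen.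

Now the changes. N8-C9 forms between one end of the nitrogen chain and the methyl-bearing alkyne carbon. N6-C4 forms between the opposite end of the chain and the hydrogen-bearing alkyne carbon. These are the two new bonds, and no bond breaks as drawn. N8-N2 drops to a single bond. C9-C4 drops to a double bond. At the saddle point the reacting atoms form a ring of five atoms.

The product `C[C:9]1=[CH:4][N:6](C(=O)C(F)F)[N:2](C)[N:8]1C` has a five-membered ring of three nitrogen atoms and two carbon atoms, with a carbon-carbon double bond in it and no formal charges. N8 and N2 keep their methyl groups, N6 its difluoroacetyl group, C9 its methyl group and C4 its hydrogen.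

On geometries from B3LYP-D3(BJ)/def2-SVP throughout: electronic energies in the gas phase, with barriers from the separated molecules. From B3LYP-D3(BJ)/def2-SVP to ωB97M-V/def2-TZVP this step's barrier goes from 7.6 kcal/mol to 13.9 kcal/mol: by +6.3 kcal/mol. The class's own record, 279 steps computed alike: a median move of +6.0 kcal/mol, eight of ten from +3.8 kcal/mol to +7.3 kcal/mol: this step lies inside that span. A next step of this class computed alike: its barrier at B3LYP-D3(BJ)/def2-SVP plus the class's median, give or take 2.2 kcal/mol, is what to expect at ωB97M-V/def2-TZVP: it held in eight of ten or more of these steps. This step's own sum, 13.6 kcal/mol, misses its barrier at ωB97M-V/def2-TZVP by 0.3 kcal/mol: within the allowance; without the median added the miss is 6.3 kcal/mol; this step is itself among the 279 steps counted.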